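How high is the barrier in this step? Turn to the drawing: `c1cc(C2=NO[C@@H]3CCCC[C@H]23)c[c:4]([I:2])c1.[Cu:1]<-1([N:3]2CCCC2=O)<-[n]2ccccc2-c2[n]1cccc2>>[Cu:1]<-1([N:3]2C(=O)CCC2)([I:2])(<-[n]2c(cccc2)-c2cccc[n]12)[c:4]1cc(ccc1)C1[C@H]2CCCC[C@H]2ON=1`. What happens here is the cleavage of an aryl-halogen bond at a neutral copper complex, an oxidative addition. What sits on the metal? In the starting complex Cu1 bears bipyridine and a deprotonated pyrrolidinone. A neural network potential named OrbMol v2 yielded the energies and coordinates. The partner is an aryl iodide, a benzene ring with I2 on C4 and, at the meta carbon, an isoxazoline ring fused to a cyclohexane ring. This is a single step of the cycle, from a complex treated as already formed. At the start the two molecules make up one complex. The aryl halide is not yet bound to Cu1 at the start, and its approach is part of the climb. As drawn, Cu1-C4 and Cu1-I2 form, and C4-I2 breaks.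

The forecaster saw the drawing, the kind of step, the method and a note on the starting form, but no number. The forecaster began with an electron-rich copper, reasoning that the anionic nitrogen N3 was a strong donor and lifted the filled metal orbitals that had to push electrons into the antibonding orbital of C4-I2. Bipyridine, it judged, added some further donation and still left an open site for the arene. It expected the carbon-iodine bond to be weak and the isoxazoline ring to withdraw electrons mildly, from a distance, without crowding C4. Even so, reaching the oxidised copper looked costly for a first-row metal with such ligands, and the product looked crowded, with a long, weak bond to one bipyridine nitrogen, so the forecaster took the step as uphill, moderated by the new bonds at Cu1. Attraction within the starting complex, it reasoned, added a little to the barrier. The saddle point was pictured as late, a triangle of Cu1, C4 and I2 with Cu1-C4 almost formed and C4-I2 well stretched.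

Now to the calculation. OrbMol v2 imitates ωB97M-V/def2-TZVPD; a small network taught at that level on like steps corrected the electronic energies. The complex was taken as a singlet throughout. The scale is gas-phase electronic energy, from the starting minimum. The path crosses a saddle point 29.3 kcal/mol above the start. The barrier starts from a single arrangement and conformer of the partners, and a lower one is not ruled out. The forecast of 28.0 kcal/mol for the barrier was 1.3 kcal/mol too low. And the whole step? Counted from the start, the final form is 23.7 kcal/mol higher. On end minus start the forecaster said 9.0 kcal/mol, which is 14.7 kcal/mol too low. The final form faces a return barrier of 5.6 kcal/mol. The electronic energies hold no zero-point energy. What happens to the bonds? C4-I2 comes to 2.42 Å in the transition structure, against 2.09 Å before the step and 3.30 Å after the step. The guess of 2.38 Å for C4-I2 at the transition state turned out 0.04 Å too short. At the saddle point Cu1-C4 is 2.09 Å, after the step 1.90 Å. The guess of 2.00 Å for Cu1-C4 at the saddle point was 0.09 Å too short. Cu1-I2 is 2.52 Å at the transition state and 2.54 Å after the step. The angle C4-Cu1-I2 runs from 62° at the transition state to 95° after the step.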